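Which bonds have to be made, and which broken, between the labelled atoms of this reaction: `O=C1CC[N+:3](=[CH2:9])[N-:1]1.c1coc([C:2]#[CH:4])c1>>O=C1CC[N:3]2[CH2:9][C:2](c3ccco3)=[CH:4][N:1]12`?

The step drawn here, read from left to right, is a 1,3-dipolar cycloaddition of an azomethine imine to an alkyne.

You need two new bonds: C9-C2 forms and N1-C4 forms. And what is gone? As drawn, no bond is lost outright. C9-N3, a double bond on the reactant side, drops to a single bond, and C2-C4, a triple bond in the alkyne, is a double bond in the product.

Now take the molecules one at a time. `[CH2:9]=[N+:3]1CCC(=O)[N-:1]1` is a five-membered ring of two neighbouring nitrogens, a carbonyl carbon and two methylene carbons. In it, N3 bears the positive formal charge and carries the exocyclic methylene carbon C9, with its two hydrogens, while N1 bears the negative formal charge and is bonded to the carbonyl carbon. What about the partner? `[CH:4]#[C:2]c1ccco1` is a terminal alkyne: C4 carries one hydrogen, and C2 carries a furan ring, joined through the ring carbon next to the oxygen. The product, `O=C1CC[N:3]2[CH2:9][C:2](c3ccco3)=[CH:4][N:1]12`, has no formal charges and holds two five-membered rings that share the nitrogen-nitrogen bond. Its new ring holds N3, C9, C2, C4 and N1.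

The energies are electronic, in the gas phase; by reaction energy is meant the difference between the separate, relaxed molecules of the two sides; the two levels differ in how the energy is computed, not in the structures: the geometries are those of B3LYP-D3(BJ)/def2-SVP. This step's reaction energy is -64.6 kcal/mol at B3LYP-D3(BJ)/def2-SVP and -62.0 kcal/mol at ωB97M-V/def2-TZVP, a shift of +2.6 kcal/mol. Among the 448 steps counted for this class, shifts run from +0.8 kcal/mol to +3.0 kcal/mol in eight cases of ten, with a median of +1.9 kcal/mol; this step is among those counted and lies inside that span. On a further step of the class, its reaction energy at B3LYP-D3(BJ)/def2-SVP plus 1.9 kcal/mol stands for the one at ωB97M-V/def2-TZVP; 1.1 kcal/mol is the margin, that span's farthest reach from its median; what the margin covers is the shift's spread among the counted steps, not the error of either level; in this class the margin exceeds half of the median shift (1.1 kcal/mol against 1.9 kcal/mol): eight of ten counted steps shift the same way, by anything from +0.8 kcal/mol to +3.0 kcal/mol, so the rule gives the direction rather than the size. On this step: -64.6 kcal/mol plus 1.9 kcal/mol gives -62.7 kcal/mol; at ωB97M-V/def2-TZVP the calculation gives -62.0 kcal/mol; the difference, 0.7 kcal/mol, is inside the margin; without the median shift the two values lie 2.6 kcal/mol apart.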